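`FC(F)[C:2]#[N+:7][S-:5].C[C:6](C)=[CH:3]CC#N`

What does swapping the cyanomethyl group on C3 for a 2-furyl ring do to the barrier of this ring closure?

Let us begin with the drawing and take it slowly, as you would at your desk. The cyanomethyl member is drawn as `FC(F)[C:2]#[N+:7][S-:5].C[C:6](C)=[CH:3]CC#N>>C[C:6]1(C)[C:2](C(F)F)=[N:7][S:5][C@H:3]1CC#N`. The 2-furyl member keeps the same sulfur-bearing partner, `FC(F)[C:2]#[N+:7][S-:5]`, and brings the alkene `C[C:6](C)=[CH:3]c1ccco1`. In that partner C2 carries the difluoromethyl group and is bonded to N7, and N7 is bonded to S5. In the alkene C6 carries two methyl groups, while C3 carries one hydrogen and the group that varies. Two new bonds form, C2-C6 and S5-C3, while C2-N7 drops from a triple to a double bond and C6-C3 drops to a single bond. The change therefore sits directly on an atom that gains a bond.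

Here is how a forecaster reasoned from these structures alone. The forecaster reasoned that the difluoromethyl group would leave its partner short of electrons, so that the filled orbital of the alkene should steer the reaction. The forecaster thought that a furan ring on C3 would donate electrons into the alkene and raise that orbital. The forecaster argued that the cyano group would pull that orbital down through the intervening carbon. The forecaster expected the 2-furyl member to have the lower barrier and guessed a size for the gap.

The level is ωB97M-V/def2-TZVP//B3LYP-D3(BJ)/def2-SVP in the gas phase and the energies are given in electronic energy, unless something else is named; a barrier is counted from the separated molecules. The blind forecast that the 2-furyl member would have the lower barrier does not hold: the barrier in electronic energy above the separated molecules at ωB97M-V/def2-TZVP//B3LYP-D3(BJ)/def2-SVP in the gas phase for the cyanomethyl member, 8.1 kcal/mol, is lower than that for the 2-furyl member, 9.4 kcal/mol. On the size of the gap, the blind forecast of 3.0 kcal/mol for the gap by which the 2-furyl member would lie below the other, both barriers taken in electronic energy above the separated molecules at ωB97M-V/def2-TZVP//B3LYP-D3(BJ)/def2-SVP in the gas phase, came out 4.3 kcal/mol too large. Stated directly from the calculation, the barrier in electronic energy above the separated molecules at ωB97M-V/def2-TZVP//B3LYP-D3(BJ)/def2-SVP in the gas phase of the 2-furyl member lies 1.3 kcal/mol above that of the cyanomethyl member.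

Now we can look at the two transition states, one bond at a time. The varied group stands on C3. The bond to ask about now is S5-C3. S5-C3 at the transition state of the cyanomethyl member, 2.81 Å, is shorter than that bond at the transition state of the 2-furyl member, 3.07 Å. By bond order is meant the Wiberg bond order in the IAO basis, at B3LYP-D3(BJ)/def2-SVP. Let us see how far that bond has come. The share of its change in bond order that S5-C3 has made at the transition state of the cyanomethyl member, 24%, is larger than that at the transition state of the 2-furyl member, 18%.

The other new bond, C2-C6, starts at C6, the neighbour of C3. C2-C6 at the transition state of the cyanomethyl member, 2.27 Å, is longer than that bond at the transition state of the 2-furyl member, 2.21 Å. Its progress comes next: the share of its change in bond order that C2-C6 has made at the transition state of the cyanomethyl member, 28%, and that at the transition state of the 2-furyl member, 31%, are about the same. For the position of the saddle point on the path, the transition state is early in both members.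

The step ends in the ring `CC1(C)C(C(F)F)=NS[C@H]1CC#N` for the cyanomethyl member and `CC1(C)C(C(F)F)=NS[C@H]1c1ccco1` for the 2-furyl member. The reaction energy in electronic energy between the separate, relaxed molecules of the two sides at ωB97M-V/def2-TZVP//B3LYP-D3(BJ)/def2-SVP in the gas phase for the cyanomethyl member, -59.6 kcal/mol, is lower than that for the 2-furyl member, -57.8 kcal/mol. One last pair of barriers belongs beside these: the barrier in electronic energy above the separated molecules at B3LYP-D3(BJ)/def2-SVP in the gas phase for the cyanomethyl member, 1.9 kcal/mol, and that for the 2-furyl member, 1.4 kcal/mol, are about the same.

Does the S5-C3 distance at the transition state go along with the barrier in this pair?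

In this pair the lower barrier in electronic energy above the separated molecules at ωB97M-V/def2-TZVP//B3LYP-D3(BJ)/def2-SVP in the gas phase goes with the shorter S5-C3 distance at the transition state.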